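In the reaction `Clc1ccc([CH:6]=[N+:8]=[N-:1])cc1.CS[CH:3]=[CH2:7]>>CS[C@H:3]1[N:1]=[N:8][C@H:6](c2ccc(Cl)cc2)[CH2:7]1`, a para-chlorophenyl ring sits on C6, the carbon of the diazo group, and a methylthio group sits on C3, one carbon of the alkene. As drawn, from left to right, this step is a 1,3-dipolar cycloaddition of a diazo compound to an alkene.

The diazo compound `[N-:1]=[N+:8]=[CH:6]c1ccc(Cl)cc1` is an aryl diazomethane: C6 bears one hydrogen and the aryl ring and is doubly bonded to N8, which carries the formal positive charge. N8 is doubly bonded in turn to N1, the end nitrogen, which carries the formal negative charge. The alkene `[CH2:7]=[CH:3]SC` is methyl vinyl sulfide: C3 bears one hydrogen and the sulfur of the methylthio group, and C7 is an unsubstituted methylene end with two hydrogens. C7-C3 is the one carbon-carbon double bond of this molecule. The ends of the two molecules pair off so that the aryl-bearing carbon meets the methylene end and the sulfur-bearing carbon meets the end nitrogen. C6-C7 forms, and N1-C3 forms. C6-N8 drops to a single bond, and C7-C3 drops to a single bond. The product `CS[C@@H:3]1[CH2:7][C@@H:6](c2ccc(Cl)cc2)[N:8]=[N:1]1` has a new five-membered ring of three carbons and two adjacent nitrogens, drawn with a nitrogen-nitrogen double bond and with no formal charge on either nitrogen. C3 and C6 each keep their hydrogen and their substituent, and each is now a stereocentre with its configuration drawn.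

Both barriers are electronic energies in the gas phase, counted from the separated molecules, on geometries from B3LYP-D3(BJ)/def2-SVP. +2.2 kcal/mol: by so much this step's barrier moves from B3LYP-D3(BJ)/def2-SVP, 11.8 kcal/mol, to B3LYP-D3(BJ)/def2-TZVP, 14.0 kcal/mol. That move has a median of +2.9 kcal/mol in its class (633 steps computed alike) and runs from +2.1 kcal/mol to +4.3 kcal/mol in eight of ten: this step lies inside that span. Add the class's median to a barrier at B3LYP-D3(BJ)/def2-SVP: in eight of ten or more of these steps the sum lay within 1.4 kcal/mol of the barrier at B3LYP-D3(BJ)/def2-TZVP; on a next step of the class allow for as much. For this step the sum is 14.7 kcal/mol and the barrier at B3LYP-D3(BJ)/def2-TZVP 14.0 kcal/mol: 0.7 kcal/mol apart, within the allowance.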